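What sits at the reacting atoms of `CCO[C@H:6](C)[CH2:8][N+:7](C)(C)[O-:1]>>CCO[C:6](C)=[CH2:8].C[N:7](C)[OH:1]`? On the left, C6 carries an ethoxy group, a methyl group and H6, and it is joined to the methylene carbon C8. C8 carries N7, which has a formal positive charge and two methyl groups. O1, bonded to N7, has a formal negative charge.

As drawn, from left to right, this step is a Cope elimination.

What stands on the right? There are two molecules, neither with a formal charge. `[CH2:8]=[C:6](C)OCC` is an enol ether: C6 bears the ethoxy and methyl groups and is doubly bonded to C8, a terminal methylene carbon. `C[N:7](C)[OH:1]` is dimethylhydroxylamine: N7 bears two methyl groups and O1, and O1 bears the former H6.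

Which bonds are new, and which are gone? The atoms of the new bond belong to one molecule on the left: the chain from C6 through C8 and N7 reaches O1. H6-O1 forms. H6-C6 breaks, and H6 passes from C6 to O1. C8-N7 breaks as well, which divides the molecule in two. C6-C8, single on the left, rises to a double bond.

What becomes of the stereocentre? C6 has a defined configuration as drawn on the left, and on the right it is a doubly bonded carbon with none.

Each reaction energy is taken between the separate, relaxed molecules of the two sides; the energies are electronic, in the gas phase; one set of geometries, optimised at B3LYP-D3(BJ)/def2-SVP, serves both levels.

From B3LYP/def2-SVP to B3LYP-D3(BJ)/def2-SVP this step's reaction energy goes from -6.9 kcal/mol to 1.3 kcal/mol: the reaction energy shifts by +8.2 kcal/mol; the reaction energy's sign turns between the two levels.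

For this class (61 counted steps), the shift has a median of +8.2 kcal/mol, eight of ten from +6.5 kcal/mol to +10.3 kcal/mol; this step, one of those counted, lies inside that span.

With a further step of this class in hand, its reaction energy at B3LYP/def2-SVP plus 8.2 kcal/mol stands for the one at B3LYP-D3(BJ)/def2-SVP, allowing 2.1 kcal/mol (how far that span reaches from its median); the margin is on the shift between the two levels alone, not on how accurate either level is.

On this step -6.9 kcal/mol plus 8.2 kcal/mol gives 1.3 kcal/mol, which is the value computed at B3LYP-D3(BJ)/def2-SVP to the tenth.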